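Start with the ring of `C[C@H:7]1[CH:5]=[C:6](c2cccc([N+](=O)[O-])c2)[CH2:8][C:2]1=[O:9]`: five carbons, C2, C7, C5, C6 and C8, closed on themselves. C2 is the ketone carbon, double-bonded to O9, and its two ring neighbours are C7 and C8. C7 carries a methyl group and one hydrogen, and it is the only stereocentre as drawn. C8 is a plain methylene. Across from C2 sits the ring double bond between C5 and C6, with C7 attached at C5 and C8 attached at C6. C5 has one hydrogen. C6 has the aryl group, a phenyl ring with a nitro group meta to the point of attachment.

The whole step as drawn is `C[C@H:7]1[CH:5]=[C:6](c2cccc([N+](=O)[O-])c2)[CH2:8][C:2]1=[O:9]>>C/[CH:7]=[CH:5]/[C:6](c1cccc([N+](=O)[O-])c1)=[CH2:8].[C-:2]#[O+:9]`.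

Now read the two sides against each other. C2 and O9 leave the ring as carbon monoxide, and what stays behind is an open chain of four carbons, C7, C5, C6 and C8, with the methyl group at one end and the aryl group still on C6. C7-C2 breaks and C8-C2 breaks in the same step, so the ring is gone. No new bond between separate atoms appears anywhere. The chain only rearranges what it has: C7-C5 rises to a double bond, C6-C8 rises to a double bond, and C5-C6 drops to a single bond. So `[CH2:8]=[C:6](/[CH:5]=[CH:7]/C)c1cccc([N+](=O)[O-])c1` is a diene with a methylene end at C8. C2-O9 is drawn double on the left and triple on the right. No hydrogen moves: C7 and C5 keep one each, and C8 keeps two. C7 stops being a stereocentre, and the double bond at C7-C5 is drawn trans. The nitro group and the aryl ring hold no changing bond.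

How high is the saddle point on the way to these two products?

Energies are electronic, at B3LYP-D3(BJ)/def2-SVP; the barrier is counted from the minimum at the reactant end of the path; each number in a solvent rests on single points at the gas-phase geometries and is set against the gas phase; 0.5 kcal/mol or less counts as about the same.

For this extrusion of carbon monoxide from the ring, the calculation gives a barrier of 52.6 kcal/mol in the gas phase.

In acetonitrile the conductor-like model raises the barrier by 2.2 kcal/mol and SMD raises it by 3.7 kcal/mol.

In toluene the conductor-like model raises the barrier by 1.2 kcal/mol and SMD raises it by 2.7 kcal/mol.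

In the conductor-like model the barrier comes out 1.0 kcal/mol higher in acetonitrile than in toluene.

The charges are IAO charges.

The labelled atoms are the ring carbons C2, C5, C6, C7 and C8 of the reactant and the carbonyl oxygen O9, and the bonds that change at them are C7-C2, C8-C2, C7-C5, C6-C8, C5-C6 and C2-O9.

At the transition state the labelled atoms bear 0.43 e less charge, signs aside, than at the reactant end of the path.

Take 100 steps computed alike whose labelled atoms bear over 0.10 e less charge, signs aside, at the transition state: acetonitrile in the conductor-like model lowers the barrier in 31 of them, leaves it about the same in 35 and raises it in 34; this step is among the 34 with the higher barrier; in SMD acetonitrile raises this step's barrier.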